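Exam question: describe how the six-membered ring `c1cnncn1` and the alkene `C=C[N+](=O)[O-]` combine, following the bonds that change from the reactant end of the path to the product end.

Answer: the step as drawn is `[cH:11]1[cH:3][n:5][n:4][cH:8][n:7]1.O=[N+]([O-])[CH:2]=[CH2:10]>>O=[N+]([O-])[C@H:2]1[C@@H:8]2[N:4]=[N:5][C@@H:3]([CH:11]=[N:7]2)[CH2:10]1`.

The ring holds three carbons and three nitrogens, and it carries no formal charge. C3 bears one hydrogen and is bonded to C11 and N5. C8 bears one hydrogen and is bonded to N4 and N7. N4 and N5 are bonded to each other, and N7 is bonded to C11, which also bears one hydrogen. C3 and C8 stand opposite each other in the ring: C3 has one ring nitrogen next to it and C8 has two. In the alkene, C2 bears one hydrogen and the nitro group, whose nitrogen has a positive formal charge and one of whose oxygens has a negative one. C10 is the methylene end.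

Two bonds form: C3-C10 and C8-C2. C10-C2 drops to a single bond. N5-N4 rises to a double bond, and so does C11-N7. C3 and C8 each have four single bonds in the product as drawn, and three bridges of two atoms each join them: N5 and N4, C11 and N7, C10 and C2. The nitro group stays on C2, which now has C8 as a neighbour. Every atom of both molecules is present in the product as drawn.

The step drawn here, read from left to right, is a Diels-Alder reaction of an azine with an alkene.

What follows is electronic energy at B3LYP-D3(BJ)/def2-SVP in the gas phase wherever nothing else is named, with each barrier counted from the complex of the two partners, and the bond orders are of Wiberg's kind, in the IAO basis.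

The atoms to watch are the two pairs C3 with C10 and C8 with C2. 25% into the stretch of the path in which the bonds change, the electronic energy at B3LYP-D3(BJ)/def2-SVP in the gas phase stands at 14.6 kcal/mol above the complex of the two partners; C3-C10 is 2.38 Å long (bond order 0.14), C8-C2 is 2.46 Å long (0.11).

Where on the path does the transition state lie? The transition state lies at 54% of the stretch of the path in which the bonds change.

How high does it stand? The calculation puts the climb at a 21.8 kcal/mol barrier in electronic energy above the complex of the two partners at B3LYP-D3(BJ)/def2-SVP in the gas phase. Beside it stands a 23.6 kcal/mol barrier in electronic energy above the complex of the two partners at ωB97M-V/def2-TZVP//B3LYP-D3(BJ)/def2-SVP in the gas phase.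

How far have the two forming bonds come at the transition state? The two forming bonds have made 43% of their change in bond order at the transition state, on average: by that measure (under 40% early, over 60% late) it is central; where it lies on the way, in per cent of the stretch, is another measure. Along the path the bonds change in one stage.

C3, C10, C8 and C2 are again the atoms to look at. 100% into the stretch of the path in which the bonds change, the electronic energy at B3LYP-D3(BJ)/def2-SVP in the gas phase stands at 5.1 kcal/mol below the complex of the two partners; C3-C10 is 1.61 Å long (bond order 0.92), C8-C2 is 1.69 Å long (0.87).

At 100% of that stretch the path is not yet at its end: the energy there lies 3.9 kcal/mol above the minimum at the product end of the path. The step as a whole carries a reaction energy of -9.0 kcal/mol in electronic energy between the minima at the two ends of the path at B3LYP-D3(BJ)/def2-SVP in the gas phase.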